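What could the forecaster see? It could see the structures, the bonds that change, the level and the medium. It could see no number of the calculation. I begin from the same drawing: `CN(C)C(=O)[N-:3]/[N+:5](C)=[N:4]/C.C[C:2]#[CH:8]>>CN(C)C(=O)[N:3]1[N:5](C)[N:4](C)[C:2](C)=[CH:8]1`.

The step drawn here, read from left to right, is a 1,3-dipolar cycloaddition of an azimine to an alkyne.

Partner A is `C/[N:4]=[N+:5](\C)[N-:3]C(=O)N(C)C`, which bears N3, N4 and N5, and partner B is `[CH:8]#[C:2]C`, which bears C2 and C8.

I read the drawing step by step. N3 carries the formal negative charge and the carbamoyl group. N5 sits in the middle, with a methyl group and the formal positive charge. N4 bears a methyl group and is doubly bonded to N5. In partner B, C2 bears the methyl group and C8 bears a hydrogen. Two bonds form: N4-C2 and N3-C8. N4-N5 drops to a single bond. C2-C8 is drawn triple on the left and double on the right. The ring of the product holds five atoms.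

Now the forecast, in brief. The forecaster reasoned that the carbamoyl group would make N3 the electrophilic end of the dipole and N4 the nucleophilic end. The forecaster reasoned that the methyl on C2 would push density toward C8, so C8 should be the carbon willing to give electrons, and C2 should be the one able to accept them. It reasoned that joining N3 to C8 and N4 to C2 would match electrophile to nucleophile at both ends. The forecaster expected N3-C8 to be the shorter of the two forming distances. It guessed a separate value for each.

The barrier came next. The forecaster reasoned that the dipole would have to bend and the alkyne would have to distort toward an alkene geometry. It assumed that the dipole would be quite reactive. A figure for the barrier was expected from those two points.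

Then the look of the saddle point. The forecaster reasoned that the forming bonds would still be long while the dipole would already be bending. The forecaster concluded that the transition state would be central.

That is the whole forecast. I turn to the optimised structure and take one bond at a time.

I start with N4-C2. The saddle point has an N4-C2 distance of 2.17 Å at the transition state. The forecast of 2.38 Å for N4-C2 was 0.21 Å too long.

Now N3-C8. The same structure places an N3-C8 distance of 2.08 Å. The forecast of 2.15 Å for N3-C8 was 0.07 Å too long, which counts as a hit.

I want to know where these two bonds end up. The calculation has an N4-C2 distance of 1.41 Å at the product end of the path and an N3-C8 distance of 1.42 Å.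

Distances alone leave me short of a measure of progress, so I commit to one. By bond order is meant the Wiberg bond order in the IAO basis, by charge the IAO charge, at B3LYP-D3(BJ)/def2-SVP.

I go back to the saddle point. The forming bonds stand at N4-C2 with a bond order of 0.34 at the transition state and N3-C8 with a bond order of 0.36. The bonds of the old framework stand at N4-N5 with a bond order of 1.34, C2-C8 with a bond order of 2.43 and N5-N3 with a bond order of 1.23.

How far has each forming bond come? N4-C2 has covered 31% of the way to its product bond order. N3-C8 has covered 35% of the way to its product bond order. The two forming bonds have made 33% of their change in bond order on average. The blind forecast that the transition state would be central does not hold: the saddle point is early.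

That leaves the energies. Energies are given in free energy (harmonic, 1 M) at ωB97M-V/def2-TZVP//B3LYP-D3(BJ)/def2-SVP in the gas phase, unless something else is named, and a barrier is counted from the complex of the two partners.

I take the whole step first. Closing the ring comes with a reaction energy of -35.8 kcal/mol in free energy (harmonic, 1 M) between the minima at the two ends of the path at ωB97M-V/def2-TZVP//B3LYP-D3(BJ)/def2-SVP in the gas phase.

How high is the saddle point? Keeping the structures of the saddle point and of the minima on both sides as B3LYP-D3(BJ)/def2-SVP gave them, the barrier in free energy (harmonic, 1 M) above the complex of the two partners in the gas phase is 24.4 kcal/mol at B3LYP-D3(BJ)/def2-SVP, 26.3 kcal/mol at B3LYP/6-31G(d), 23.5 kcal/mol at B3LYP-D3(BJ)/6-31G(d), 29.9 kcal/mol at ωB97X-D/def2-TZVP and 28.2 kcal/mol at ωB97M-V/def2-TZVP. The blind forecast of 22.0 kcal/mol for the barrier in free energy (harmonic, 1 M) above the complex of the two partners at ωB97M-V/def2-TZVP//B3LYP-D3(BJ)/def2-SVP in the gas phase was 6.2 kcal/mol too low.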